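At the reactant end of the path two molecules lie side by side and every bond is still as drawn. One is `C=C[C:1]#[N+:6][O-:8]`, in which a vinyl group hangs on C1, C1 is triply bonded to N6, and N6 carries the formal positive charge next to the negatively charged O8. The other is `COC(=O)[C:3](Cl)=[CH2:9]`, an alkene whose C3 bears a chlorine atom and a methyl ester group, while C9 is a plain methylene end.

What has to happen can be read from the product `C=C[C:1]1=[N:6][O:8][C@@:3](Cl)(C(=O)OC)[CH2:9]1`. C1-C9 forms and O8-C3 forms, so a ring of five atoms closes. In the drawn structures C1-N6 drops to a double bond and C9-C3 drops to a single bond. The vinyl group, the chlorine atom and the ester group are carried along unchanged.

Three things are open. How high is the top of the path? Where in the course of the bond changes does it lie? And do the two new bonds close together or one after the other?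

Two conventions are needed to read the path: the level is B3LYP-D3(BJ)/def2-SVP in the gas phase and the energies are given in electronic energy, unless something else is named; a barrier is counted from the complex of the two partners. Also, bond orders are Wiberg bond orders in the IAO basis.

The place to look is the summit, and there the two gaps that must close, from C1 to C9 and from O8 to C3. In the calculation, 26% into the stretch of the path in which the bonds change, the electronic energy at B3LYP-D3(BJ)/def2-SVP in the gas phase stands at 11.8 kcal/mol above the complex of the two partners; C1-C9 is 2.16 Å long (bond order 0.31), O8-C3 is 2.48 Å long (0.15).

How high, then, is the climb as a whole? The path's own answer is an 11.8 kcal/mol barrier in electronic energy above the complex of the two partners at B3LYP-D3(BJ)/def2-SVP in the gas phase. A single-point energy on the same geometries yields a 15.5 kcal/mol barrier in electronic energy above the complex of the two partners at ωB97M-V/def2-TZVP//B3LYP-D3(BJ)/def2-SVP in the gas phase.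

Where does the saddle point stand in the course of events? According to the computed path, the transition state comes at 27% of the stretch of the path in which the bonds change. Weighed against the changes still to come, judged by how far the bond changes have come, the transition state is early.

Do the two new bonds keep pace with each other? As for the sequence, along the path C1-C9 changes before O8-C3. The carbon-carbon contact can be dated: C1-C9 reaches half of its change at 36% of the stretch of the path in which the bonds change. For the carbon-oxygen contact, O8-C3 reaches half of its change at 65% of that stretch.

Is there any halt between the two closures, a second hump or a resting place? The computed profile has none to offer: the path has a single stage.

What remains is the product end, where the ring atoms have taken their places and the two new bonds can be inspected once again, along with the energy of the system at that point. Close to the end of the bond changes, 98% into the stretch of the path in which the bonds change, the electronic energy at B3LYP-D3(BJ)/def2-SVP in the gas phase stands at 32.1 kcal/mol below the complex of the two partners; C1-C9 is 1.51 Å long (bond order 0.99), O8-C3 is 1.53 Å long (0.87).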